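Student: How close can somebody come to this methyl shift from the drawn structures alone?

Start with what the forecaster could see, and what it had no access to. It saw the reactant `C=[C:7]=[C:9](C)[N:1]=[C:3](C)[CH3:6]` and the product `C=[C:7]([C:9](C)=[N+:1]=[C-:3]C)[CH3:6]`, the list of bonds that change, the method and the medium. It saw no energy, no length and no bond order from the calculation.

The drawings themselves say this. C6 is one of the two methyl groups on the imine carbon C3. C3 is doubly bonded to N1, N1 is singly bonded to C9, and C9 is doubly bonded to C7, the middle carbon of the allene. In the product the methyl group sits on C7. The bond C6-C3 breaks and the bond C6-C7 forms. C3 is drawn with a formal negative charge in the product and N1 with a formal positive one.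

Now the reasoning. The forecaster pictured the methyl group bonded in part to both carbons while it crosses. It reasoned that a saturated migrating group has no pi system to steady such a bridging arrangement, so the shift should be costly. The forecaster thought that the remaining methyl groups would steady the developing charges somewhat. It reasoned that the middle carbon of the allene should take up a new bond readily, so the barrier would stay within bounds. The forecaster judged the charge-separated product to be high in energy, and it inferred that the saddle point should lie late. The forecaster therefore expected the breaking bond to be stretched further than the forming bond would still have to close.

Then the calculation, beginning with the geometry. In the reactant the bond that must go shows a C6-C3 distance of 1.51 Å at the reactant end of the path. The optimised saddle point has a C6-C3 distance of 2.02 Å at the transition state. On this breaking bond, the forecast of 2.25 Å for C6-C3 came out 0.23 Å too long. The new bond appears there with a C6-C7 distance of 1.96 Å. The forecast of 2.10 Å for C6-C7 came out 0.14 Å too long, which counts as a hit.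

The next question is how far each bond has come. A word on the bookkeeping: the charges are IAO charges and the bond orders are of Wiberg's kind, in the IAO basis, at B3LYP-D3(BJ)/def2-SVP. The saddle point carries a C6-C3 bond order of 0.48 at the transition state and a C6-C7 bond order of 0.54. Counted as progress, on average the two forming and breaking bonds stand at 53% of their change in bond order. As for where the saddle point lies on the path, the blind forecast that the transition state would be late does not hold: the transition state is central.

What remains is the height of the climb. For what follows, energies are given in electronic energy at ωB97M-V/def2-TZVP//B3LYP-D3(BJ)/def2-SVP in the gas phase, unless something else is named, and a barrier is counted from the minimum at the reactant end of the path. The product side lies at a 13.7 kcal/mol reaction energy in electronic energy between the minima at the two ends of the path at ωB97M-V/def2-TZVP//B3LYP-D3(BJ)/def2-SVP in the gas phase. For the shift itself the calculation gives a barrier of 78.6 kcal/mol in electronic energy above the minimum at the reactant end of the path at ωB97M-V/def2-TZVP//B3LYP-D3(BJ)/def2-SVP in the gas phase. Set against that number, the blind forecast of 52.0 kcal/mol for the barrier in electronic energy above the minimum at the reactant end of the path at ωB97M-V/def2-TZVP//B3LYP-D3(BJ)/def2-SVP in the gas phase came out 26.6 kcal/mol too low.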